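As drawn, the reactant `Fc1ccc(/[CH:8]=[CH:5]\[O:4][CH2:9][CH:3]=[CH2:7])cc1` is an ether whose oxygen O4 links two unsaturated arms. On one side O4 is bonded to C5, which is doubly bonded to C8, and C8 carries the para-fluorophenyl ring. On the other side O4 is bonded to the methylene C9, which leads through C3 to the terminal methylene C7. In the product `Fc1ccc([C@@H:8]([CH2:7][CH:3]=[CH2:9])[CH:5]=[O:4])cc1` the bond C8-C7 forms and the bond O4-C9 breaks. C5-O4 rises to a double bond and so does C9-C3. C8-C5 drops to a single bond, as does C3-C7. C8 ends as a saturated stereocentre that bears the aryl ring, the allyl chain and the aldehyde carbon. At the transition state the reacting atoms form a ring of six atoms, in a chair.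

The forecaster reasoned that the aryl group would stabilise the character building at C8 on the way to the saddle point. It thought that the remote fluorine would perturb little. For the reaction energy, the forecaster argued that the driving force should come from a strong carbonyl bond and a new carbon-carbon bond replacing a carbon-oxygen bond. The loss of conjugation between the aryl ring and the enol ether double bond was expected to trim that gain somewhat.

A convention is needed at this point: barriers are counted from the reactant at its lowest located minimum; unless something else is named they are given in electronic energy, in the gas phase, at ωB97M-V/def2-TZVP//B3LYP-D3(BJ)/def2-SVP. In that convention the chair saddle point has a 31.3 kcal/mol barrier in electronic energy above the reactant at its lowest located minimum at ωB97M-V/def2-TZVP//B3LYP-D3(BJ)/def2-SVP in the gas phase. On the height of this climb, the blind forecast of 28.0 kcal/mol for the barrier in electronic energy above the reactant at its lowest located minimum at ωB97M-V/def2-TZVP//B3LYP-D3(BJ)/def2-SVP in the gas phase was 3.3 kcal/mol too low. The blind forecast of -17.0 kcal/mol for the reaction energy in electronic energy between the separate, relaxed molecules of the two sides at ωB97M-V/def2-TZVP//B3LYP-D3(BJ)/def2-SVP in the gas phase was 0.8 kcal/mol too low, which counts as a hit.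

The same saddle point can be quoted in other kinds of energy. With the vibrations included at their ground level, going from electronic energy to electronic energy with zero-point energy at B3LYP-D3(BJ)/def2-SVP in the gas phase lowers the barrier, counted from the reactant at its lowest located minimum, by 1.4 kcal/mol. Next, going from electronic energy to enthalpy at B3LYP-D3(BJ)/def2-SVP in the gas phase lowers the barrier, counted from the reactant at its lowest located minimum, by 1.9 kcal/mol. The harmonic treatment then yields a 31.8 kcal/mol barrier in free energy (harmonic, 1 atm) above the reactant at its lowest located minimum at ωB97M-V/def2-TZVP//B3LYP-D3(BJ)/def2-SVP in the gas phase.

In the treatment of low modes after Grimme, the entropy of each vibration is placed between that of a harmonic oscillator and that of a free rotor, closer to the rotor the softer the vibration, while zero-point energy and enthalpy stay harmonic. With that treatment and the molar standard state the calculation arrives at a 31.0 kcal/mol barrier in free energy (low modes after Grimme, 1 M) above the reactant at its lowest located minimum at ωB97M-V/def2-TZVP//B3LYP-D3(BJ)/def2-SVP in the gas phase.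

There remains the question of where the climb begins. Following the path back from the chair saddle point, one finds a 31.3 kcal/mol barrier in electronic energy above the minimum at the reactant end of the path at ωB97M-V/def2-TZVP//B3LYP-D3(BJ)/def2-SVP in the gas phase.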